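`CC(=O)c1ccc(/[C:5](=[CH:4]/[CH:8]=[CH2:6])[CH:1]=[CH2:9])cc1>>CC(=O)c1ccc([C:5]2=[CH:1][CH2:9][CH2:6][CH:8]=[CH:4]2)cc1`

`O=C(C(F)(F)F)/[C:5](=[CH:4]/[CH:8]=[CH2:6])[CH:1]=[CH2:9]>>O=C(C(F)(F)F)[C:5]1=[CH:1][CH2:9][CH2:6][CH:8]=[CH:4]1`

One class holds both reactions shown: taken from left to right as drawn, either one is a 6 pi electrocyclic ring closure.

Both reactions have the same chain of six carbons, linked in the order C9, C1, C5, C4, C8, C6. On the left-hand side of each reaction this chain is an open triene with methylene ends at C6 and C9. On the right-hand side the same six carbons form a six-membered ring with two double bonds, and C6 and C9 are methylene carbons of that ring. The bonds change alike in both members. C6-C9 is the new bond and closes the ring; it joins two atoms that are unconnected on the left-hand side. C5-C1 and C8-C4 rise to double bonds. C1-C9, C4-C5 and C6-C8 drop to single bonds, and no pair of bonded atoms is parted. The one group that is changed is the substituent on C5. The 4-acetylphenyl member carries a benzene ring there, bonded to C5 through one ring carbon, with the acetyl group para to that bond. The trifluoroacetyl member has its carbonyl carbon bonded directly to C5, and this carbonyl carbon bears the trifluoromethyl group. On both sides of each reaction the group stands on C5, an atom whose bonds to C1 and C4 change. Along the chain, C5 lies two bonds from C9 and three bonds from C6, the two atoms of the new bond.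

Lower means more negative or less positive, and a lower member is named only where the two differ by more than 1.0 kcal/mol; either member's reaction energy is a difference between the reactant and the product, each at its lowest located minimum: right-hand side less left-hand side; the reaction energies compared are electronic ones, from the single level B3LYP-D3(BJ)/def2-SVP; in the solvent model no structure is relaxed again: reactants and products stand as optimised in the gas phase. Taken in the gas phase, the reaction energy is -18.8 kcal/mol in the 4-acetylphenyl member's case and -23.5 kcal/mol in the trifluoroacetyl member's: a difference of 4.7 kcal/mol, and the trifluoroacetyl member lies lower. In a conductor-like polarizable continuum model of acetonitrile, -18.4 kcal/mol is computed as the reaction energy of the 4-acetylphenyl member, -22.8 kcal/mol as that of the trifluoroacetyl member; the two differ by 4.4 kcal/mol, with the trifluoroacetyl member the lower. The trifluoroacetyl member's reaction energy less the 4-acetylphenyl member's equals the energy of an exchange on paper, in which the trifluoroacetyl member's reaction runs forwards and the 4-acetylphenyl member's backwards. Putting the conductor-like model of acetonitrile in place of the gas phase shifts the 4-acetylphenyl member's reaction energy by +0.4 kcal/mol and the trifluoroacetyl member's by +0.7 kcal/mol; the difference reads -4.7 kcal/mol in the gas phase and -4.4 kcal/mol in the conductor-like model of acetonitrile and so changes by 0.3 kcal/mol. The count for this class covers 146 pairs built from 97 reactions: the median shift of a reaction energy is 0.4 kcal/mol in size, the median change of a difference 0.2 kcal/mol; eight in ten differences change by 0.6 kcal/mol or less; for the 101 pairs that can be ranked in the gas phase, the ranking in the conductor-like model of acetonitrile is the same in 92, reversed in none and too close to call in 9; this pair is one of the pairs counted for the class. In the case of one more pair from this class, the difference in the gas phase serves as the estimate in the conductor-like model of acetonitrile, to within 0.6 kcal/mol eight times out of ten; the lower member stays the lower in 92 of 101 pairs that can be ranked; single reaction energies are shifted at least twice as much, 0.4 kcal/mol against 0.2 kcal/mol in the median; the accuracy of the continuum model is not what these counts test. In this pair the difference changes by 0.3 kcal/mol, within the rule's 0.6 kcal/mol; and the trifluoroacetyl member keeps the lower reaction energy from the gas phase to the conductor-like model of acetonitrile.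

How often such an estimate holds was counted on some computed cases of the class; for further cases it may hold less often.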